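The forecaster in this case saw the structures, the bonds that change, the level of theory, the medium and what was asked, and it saw no number of the calculation. The reaction as drawn is `CC(C)/[CH:8]=[S+:3]/[O-:6].Fc1ccccc1[CH:1]=[CH2:7]>>CC(C)[C@@H:8]1[S:3][O:6][C@H:1](c2ccccc2F)[CH2:7]1`. Partner A is `CC(C)/[CH:8]=[S+:3]/[O-:6]`, which bears S3, O6 and C8, and partner B is `[CH2:7]=[CH:1]c1ccccc1F`, which bears C1 and C7. As drawn, from left to right, this step is a 1,3-dipolar cycloaddition of a sulfine (a thiocarbonyl oxide) to an alkene.

In partner A, C8 carries the isopropyl group and one hydrogen and is double-bonded to S3. S3 bears the formal positive charge, and O6, attached to it, bears the formal negative charge. In partner B, the vinyl group joins C1 to the methylene end C7, and C1 carries the aryl ring with its fluorine in the ortho position. Two bonds form, C8-C7 and O6-C1, and they close a five-membered ring of C8, S3, O6, C1 and C7. C8-S3 and C7-C1 each drop to a single bond in the same step.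

What can the structures alone say about the saddle point? The forecaster judged the dipole to be soft and polarizable at its carbon end. It also reasoned that sulfur-carbon pi bonds were weak. From these two points the forecaster expected the carbon-carbon bond to lead. It expected an asynchronous transition state, with the carbon-carbon distance clearly shorter than the carbon-oxygen one. The forecaster pictured the saddle point on the early side of the path, with both forming bonds still long and the reactant double bonds only partly weakened. The forecaster reasoned that the reactive dipole, the orbital gap and the exothermic ring formation pointed to a moderate barrier.

The calculation starts from the saddle point itself, which has a single imaginary frequency of 333i cm-1. The path runs in one stage. The transition state is endo, and the reacting atoms form a ring of five atoms in it. Next come the two forming bonds, taken one at a time.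

The optimised structure has a C8-C7 distance of 2.11 Å at the transition state, set against a C8-C7 distance of 1.55 Å at the product end of the path. The blind forecast of 2.22 Å for C8-C7 at the transition state came out 0.11 Å too long, which counts as a hit. The new carbon-oxygen bond shows an O6-C1 distance of 2.48 Å, with an O6-C1 distance of 1.42 Å at the product end of the path still to come. The blind forecast of 2.48 Å for O6-C1 at the transition state came out exactly right, which counts as a hit.

Distances give one measure of how far the step has gone, and electron sharing gives another. By bond order is meant the Wiberg bond order in the IAO basis, by charge the IAO charge, at B3LYP-D3(BJ)/def2-SVP. The two forming bonds stand at a C8-C7 bond order of 0.45 at the transition state and an O6-C1 bond order of 0.19. The two forming bonds have made 32% of their change in bond order on average. The three bonds of the reacting frame show a C8-S3 bond order of 1.27, a C7-C1 bond order of 1.48 and an S3-O6 bond order of 1.18. As for the place of the saddle point along the path, the blind forecast that the transition state would be early holds: the saddle point is early.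

The motion over the saddle point can be read from the imaginary mode: of the stretching of the two forming bonds in the imaginary mode, C8-C7 makes up 79%. Charge moves between the partners as well. Partner A has taken up 0.07 e of charge at the transition state, and partner B has given up 0.07 e of charge at the transition state. Between the frontier orbitals of the separated partners, the gap from the HOMO of partner B to the LUMO of partner A at B3LYP-D3(BJ)/def2-SVP, 4.5 eV, is smaller than the gap from the HOMO of partner A to the LUMO of partner B at B3LYP-D3(BJ)/def2-SVP, 5.3 eV.

The energies remain. Unless something else is named, an energy here is an electronic energy at ωB97M-V/def2-TZVP on geometries from B3LYP-D3(BJ)/def2-SVP in the gas phase, and a barrier is counted from the separated molecules. Across the whole step the calculation arrives at a reaction energy in electronic energy between the separate, relaxed molecules of the two sides at ωB97M-V/def2-TZVP//B3LYP-D3(BJ)/def2-SVP in the gas phase that comes to -36.7 kcal/mol. The remaining question is the climb itself, for which the calculation holds a barrier in electronic energy above the separated molecules at ωB97M-V/def2-TZVP//B3LYP-D3(BJ)/def2-SVP in the gas phase that comes to 15.4 kcal/mol. The blind forecast of 14.0 kcal/mol for the barrier in electronic energy above the separated molecules at ωB97M-V/def2-TZVP//B3LYP-D3(BJ)/def2-SVP in the gas phase came out 1.4 kcal/mol too low, which counts as a hit.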